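`C[C:2](C)=[NH:4].[H]/N=[CH:5]\[NH:1]C`

To make N1-C2 and C5-N4 and to break N1-C5: that is the work of the step `C[C:2](C)=[NH:4].[H]/N=[CH:5]\[NH:1]C>>[H]/N=[CH:5]\[NH:4][C:2](C)(C)[NH:1]C`. The steps of its class are taken from two public data sets and computed anew: those in which the same pattern of bonds between the same elements forms, breaks and changes in order.

What does the one molecule bring? `C[C:2](C)=[NH:4]` is the imine of acetone. C2 bears two methyl groups and is joined by a double bond to N4, and N4 bears one hydrogen. C2 carries no hydrogen of its own.

What does the other molecule bring? `[H]/N=[CH:5]\[NH:1]C` is a formamidine with a methyl group on one nitrogen. C5 bears one hydrogen and two nitrogens: N1 by a single bond, and an unlabelled nitrogen by a double bond. N1 bears the methyl group and one hydrogen. The unlabelled nitrogen bears one hydrogen and stands on none of the bonds that change.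

Which atoms trade partners? N1-C5 breaks, and N1 passes from C5 to C2 as N1-C2 forms. C5-N4 forms, so C5 takes up N4 in the place of N1. C2-N4 drops to a single bond, and C2 and N4 stay joined. Every hydrogen stays on the atom that bears it as drawn.

How do the reacting atoms stand at the saddle point? There N1, C2, N4 and C5 form a ring of four atoms.

What is new in the product? `[H]/N=[CH:5]\[NH:4][C:2](C)(C)[NH:1]C` holds N1-C2 and C5-N4 as its new bonds. C2 now bears two methyl groups, N1 and N4, all by single bonds. C5 now bears N4 beside its hydrogen and its double bond to the unlabelled nitrogen. N4 now bears C2, C5 and one hydrogen, and N1 bears C2, the methyl group and one hydrogen.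

Gas phase, electronic energies, barriers from the separated molecules; the geometries come from B3LYP-D3(BJ)/def2-SVP. The barrier of this step: 52.1 kcal/mol at M06-2X/def2-TZVP; 52.4 kcal/mol at ωB97M-V/def2-TZVP; the move, +0.3 kcal/mol. The class's own record, 106 steps computed alike: a median move of -0.8 kcal/mol, eight of ten from -1.7 kcal/mol to 0.0 kcal/mol: this step lies over the upper end of that span. What to allow for on a next step of this class computed alike: 0.9 kcal/mol around the barrier at M06-2X/def2-TZVP with the class's median added, as in eight of ten or more of these steps. For this step the sum did not come within the allowance: 51.3 kcal/mol, 1.1 kcal/mol from its barrier at ωB97M-V/def2-TZVP; with nothing added the two barriers lie 0.3 kcal/mol apart; this step is one of the 106 steps counted.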